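Bonds to make and bonds that lose order in `CS[CH:2]=[C:9]=O.Fc1cc(F)cc([CH:3]=[O:8])c1>>CS[C@H:2]1[C:9](=O)[O:8][C@@H:3]1c1cc(F)cc(F)c1`: C2-C3 forms, C9-O8 forms, C2-C9 drops to a single bond and C3-O8 drops to a single bond. The step drawn here, read from left to right, is a [2+2] cycloaddition of a ketene with a carbonyl compound to a beta-lactone.

The ketene is `CS[CH:2]=[C:9]=O`. Its chain runs from C2 through C9 to an oxygen that carries no label, with a double bond on each side of C9. C2 bears one hydrogen and a methylthio group, attached through sulfur. C9 bears nothing beyond those two double bonds.

The carbonyl compound is `Fc1cc(F)cc([CH:3]=[O:8])c1`, an aldehyde. C3 is double-bonded to O8 and bears one hydrogen and a benzene ring. That ring has two fluorines, each meta to the ring carbon attached to C3, and hydrogens at its other three open positions. Both reactants are neutral, and neither has a stereocentre.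

The pairing of atoms is fixed by the labels: C2 of the ketene joins the aldehyde carbon C3, and the central ketene carbon C9 joins the aldehyde oxygen O8. The unlabelled oxygen on C9 stays out of the list of changing bonds.

The product is `CS[C@H:2]1[C:9](=O)[O:8][C@@H:3]1c1cc(F)cc(F)c1`. New in it is a four-membered ring of C2, C3, O8 and C9. C9 now bears the ring oxygen O8 and its carbonyl oxygen, C2 bears the methylthio group and a hydrogen, and C3 bears the difluorophenyl ring and a hydrogen. C2 and C3 are now stereocentres, each with the configuration as drawn.

Counted from the separated molecules: electronic energies, gas phase, geometries from B3LYP-D3(BJ)/def2-SVP throughout. This step's barrier reads 20.3 kcal/mol at M06-2X/def2-TZVP and 20.8 kcal/mol at ωB97M-V/def2-TZVP, a move by +0.5 kcal/mol. For that change the class's median is -0.9 kcal/mol over 357 steps computed alike; eight of ten lie between -1.3 kcal/mol and 0.0 kcal/mol; this step lies over the upper end of that span. What to allow for on a next step of this class computed alike: 0.9 kcal/mol around the barrier at M06-2X/def2-TZVP with the class's median added, as in eight of ten or more of these steps. For this step the sum is 19.4 kcal/mol and the barrier at ωB97M-V/def2-TZVP 20.8 kcal/mol: 1.4 kcal/mol apart, outside the allowance.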